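The bonds at stake in `COC(OC)c1cc[c:2](-[c:1]2[n:7][o:9][c:6](=O)[o:4]2)s1>>COC(OC)c1cc[c:2]([N:7]=[C:1]=[O:4])s1.O=[C:6]=[O:9]` can be named from the labels alone. C2-N7 forms, while C2-C1, N7-O9 and C6-O4 break. C1-O4 rises to a double bond, and O9-C6 rises to a double bond as well. C2, a carbon of the sulfur-bearing ring, changes its partner from C1 to N7. That ring and its dimethoxymethyl group appear on both sides of the arrow as they were. The five-membered ring of the reactant is gone on the right, and two molecules stand there in place of one.

As drawn, from left to right, this step is a loss of carbon dioxide from a dioxazolone to an isocyanate (the Lossen type).

The drawing names the bonds and leaves the energy open. How high is the saddle point between these two ends? If the structures stay fixed and only the method for the energy changes, what becomes of that number? And where does the step end, relative to where it began?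

What follows is electronic energy at ωB97M-V/def2-TZVP on geometries from B3LYP-D3(BJ)/def2-SVP in the gas phase, with each barrier counted from the reactant at its lowest located minimum, wherever nothing else is named. The saddle point of this step carries a 43.6 kcal/mol barrier in electronic energy above the reactant at its lowest located minimum at ωB97M-V/def2-TZVP//B3LYP-D3(BJ)/def2-SVP in the gas phase. That figure is one of five quoted for the same geometries. Set next to each other, one set of structures, the saddle point and the minima on both sides as optimised at B3LYP-D3(BJ)/def2-SVP, gives a barrier in electronic energy above the reactant at its lowest located minimum in the gas phase of 40.1 kcal/mol at B3LYP-D3(BJ)/def2-SVP, 48.2 kcal/mol at M06-2X/def2-TZVP, 41.5 kcal/mol at ωB97X-D/6-311+G(d,p), 44.6 kcal/mol at ωB97X-D/def2-TZVP and 43.6 kcal/mol at ωB97M-V/def2-TZVP.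

Each of these figures can also be read against the level that produced the geometries. Taking that reference, from B3LYP-D3(BJ)/def2-SVP to M06-2X/def2-TZVP//B3LYP-D3(BJ)/def2-SVP the barrier, counted from the reactant at its lowest located minimum, rises by 8.1 kcal/mol; both barriers are in electronic energy in the gas phase. On the same structures, from B3LYP-D3(BJ)/def2-SVP to ωB97X-D/6-311+G(d,p)//B3LYP-D3(BJ)/def2-SVP the barrier, counted from the reactant at its lowest located minimum, rises by 1.4 kcal/mol; both barriers are in electronic energy in the gas phase. In a third pairing, from B3LYP-D3(BJ)/def2-SVP to ωB97X-D/def2-TZVP//B3LYP-D3(BJ)/def2-SVP the barrier, counted from the reactant at its lowest located minimum, rises by 4.5 kcal/mol; both barriers are in electronic energy in the gas phase. In each of these comparisons the structures stay fixed, and what changes is the method applied to them.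

There remains the other end of the path, where the isocyanate and carbon dioxide stand apart from the saddle point. The path closes with a reaction energy that comes to -43.5 kcal/mol in electronic energy between the minima at the two ends of the path at B3LYP-D3(BJ)/def2-SVP in the gas phase. The step ends with a reaction energy that comes to -38.3 kcal/mol in electronic energy between the minima at the two ends of the path at ωB97M-V/def2-TZVP//B3LYP-D3(BJ)/def2-SVP in the gas phase.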